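`CCC[N:5]([SiH3:1])[C:2](C)=[O:3]`

Start with what you can read off the drawing. N5 carries a propyl group and a silyl group, and it is bonded to C2. C2 carries a methyl group and a double bond to O3. So Si1 sits on N5, and O3 stands on the neighbouring carbon.

Here is the step as drawn: `CCC[N:5]([SiH3:1])[C:2](C)=[O:3]>>CCC/[N:5]=[C:2](\C)[O:3][SiH3:1]`. As drawn, from left to right, this step is a 1,3-shift of a silyl group from nitrogen to oxygen.

What has to change? Si1-O3 forms and Si1-N5 breaks. N5-C2 rises to a double bond, and C2-O3 drops to a single bond. On the right of the arrow, then, the silyl group sits on O3, and N5 carries the propyl group alone.

What would you expect from these structures alone? The forecaster reasoned that silicon would readily expand its coordination. It also assumed that O3 would already be nucleophilic. It concluded that Si1-O3 would change before Si1-N5. It pictured a pentacoordinate silicon holding both N5 and O3 at the saddle point. The forecaster expected the barrier to stem from the cyclic transition state and from a silicon-nitrogen bond only partly repaid at the saddle point. The forecaster judged that reactant and product should lie close in energy, and that the transition state should sit central on the path. It expected one concerted stage through a single saddle point, with no intermediate.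

Now walk the path with me. Before any energy, one convention: unless something else is named, an energy here is an electronic energy at B3LYP-D3(BJ)/def2-SVP in the gas phase, and a barrier is counted from the minimum at the reactant end of the path. And for the bonds, by bond order is meant the Wiberg bond order in the IAO basis, by charge the IAO charge.

Keep your eye on Si1 and its two neighbours, O3 and N5. At 24% of the stretch of the path in which the bonds change the electronic energy at B3LYP-D3(BJ)/def2-SVP in the gas phase is 7.4 kcal/mol above the minimum at the reactant end of the path, with Si1-O3 at 2.12 Å (bond order 0.25), Si1-N5 at 1.88 Å (0.68).

Where does the transition state lie? The transition state lies at 48% of the stretch of the path in which the bonds change. The blind forecast that the transition state would be central holds: the two forming and breaking bonds have made 53% of their change in bond order at the transition state, on average: by that measure (under 40% early, over 60% late) it is central; where it lies on the way, in per cent of the stretch, is another measure.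

How high is that saddle point? The climb comes out as an 11.4 kcal/mol barrier in electronic energy above the minimum at the reactant end of the path at ωB97M-V/def2-TZVP//B3LYP-D3(BJ)/def2-SVP in the gas phase. Beside it stands a 13.7 kcal/mol barrier in electronic energy above the minimum at the reactant end of the path at B3LYP-D3(BJ)/def2-SVP in the gas phase. The blind forecast of 24.0 kcal/mol for the barrier in electronic energy above the minimum at the reactant end of the path at B3LYP-D3(BJ)/def2-SVP in the gas phase was 10.3 kcal/mol too high.

Do the two bonds at Si1 change together or one after the other? The blind forecast that Si1-O3 would change before Si1-N5 along the path stays open: the calculation does not settle it.

And how does the path run as a whole? The forecast that the path would run in one stage holds: along the path the bonds change in one stage.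

Now come back to Si1 and its distances to O3 and N5, further along. At 98% of the stretch of the path in which the bonds change the electronic energy at B3LYP-D3(BJ)/def2-SVP in the gas phase is 7.0 kcal/mol above the minimum at the reactant end of the path, with Si1-O3 at 1.74 Å (bond order 0.70), Si1-N5 at 2.53 Å (0.14). Across the whole step the calculation gives a 5.9 kcal/mol reaction energy in electronic energy between the minima at the two ends of the path at B3LYP-D3(BJ)/def2-SVP in the gas phase. At this level, the product lies further above the reactant than the forecaster expected in judging them close in energy.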